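`C[Si](C)(C)C[C@H:3]1[C:1](C)=[CH:5][S:2]1>>C[Si](C)(C)C/[CH:3]=[C:1](\C)[CH:5]=[S:2]`

`CC(C)O[C@@H:3]1[C:1](C)=[CH:5][S:2]1>>CC(C)O/[CH:3]=[C:1](\C)[CH:5]=[S:2]`

Read from left to right, both reactions drawn here are of one class: each is a four-electron ring opening of a 2H-thiete.

The (trimethylsilyl)methyl member and the isopropoxy member share one ring skeleton and all but one of its substituents. Each reactant is a four-membered ring of one sulfur and three carbons, with one carbon-carbon double bond. Within that ring S2 is bonded to C3 and to C5, C1 is bonded to C3, and the double bond joins C1 to C5. C1 bears a methyl group, C5 a hydrogen, and C3 a hydrogen and the group that varies. In both members the one bond that breaks as drawn is S2-C3, which opens the ring, and no bond forms between atoms that were unbonded. In the same step C1-C3 rises to a double bond, C5-C1 drops to a single bond and S2-C5 rises to a double bond. The changed group sits on C3, an atom that loses a bond. In the (trimethylsilyl)methyl member it is attached to C3 through a methylene carbon that carries the silicon; in the isopropoxy member it is attached through an oxygen that carries the isopropyl group. Each product is an open-chain unsaturated thioaldehyde, with C5 as its thiocarbonyl carbon and C3 as the other end of the chain.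

At 1.0 kcal/mol or less a gap counts as too close to call; electronic energy and the level B3LYP-D3(BJ)/def2-SVP apply to every barrier here; the geometries come from the gas phase for both media; for either member a barrier is the height above the reactant at its lowest located minimum.

For the (trimethylsilyl)methyl member the barrier in the gas phase is 15.9 kcal/mol, for the isopropoxy member it is 8.8 kcal/mol; the gap is 7.1 kcal/mol, and the lower barrier is the isopropoxy member's.

The (trimethylsilyl)methyl member's barrier stands at 14.1 kcal/mol and the isopropoxy member's at 6.4 kcal/mol in a conductor-like polarizable continuum model of acetonitrile; the gap is 7.7 kcal/mol, and the lower barrier is the isopropoxy member's.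

The barriers move by -1.8 kcal/mol for the (trimethylsilyl)methyl member and by -2.4 kcal/mol for the isopropoxy member between the gas phase and the conductor-like model of acetonitrile; the isopropoxy member's barrier less the (trimethylsilyl)methyl member's makes a gap of -7.1 kcal/mol before the change and of -7.7 kcal/mol after, a move of 0.6 kcal/mol.

For the 114 pairs counted in this class, which 91 reactions make up, by size, the median move is 1.2 kcal/mol for a barrier and 0.4 kcal/mol for a gap, and eight gaps of ten move by 0.9 kcal/mol or less; 72 of the pairs have a gap that is called in the gas phase: in the conductor-like model of acetonitrile the order is kept in 67 of these, turned round in none and too close to call in 5; this pair is one of those counted.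

Should a further pair of this class come up, what the gap is in the gas phase serves as the estimate in the conductor-like model of acetonitrile, and eight of ten stay within 0.9 kcal/mol of that; the barriers themselves move at least twice as far: 1.2 kcal/mol in the median against 0.4 kcal/mol; these numbers leave aside how near the continuum model comes to the truth.

This pair's gap moves by 0.6 kcal/mol, within the allowance of 0.9 kcal/mol; the pair's order holds: the isopropoxy member has the lower barrier in the gas phase and in the conductor-like model of acetonitrile.

How often such an estimate holds was counted on some computed cases of the class; for further cases it may hold less often.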